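How high is the barrier when these two ketenes join, and where is that height counted from?

Start with what is drawn: `CC(C)[CH:7]=[C:9]=O.COC(C)=[C:2]=[O:6]>>CO/C(C)=[C:2]1\[C@H:7](C(C)C)[C:9](=O)[O:6]1`. In `CC(C)[CH:7]=[C:9]=O`, C7 carries an isopropyl group and a hydrogen, and it is double-bonded to the ketene carbon C9. In `COC(C)=[C:2]=[O:6]`, the carbon next to C2 carries a methoxy group and a methyl group, while C2 holds the ketene oxygen O6. Two bonds form: C7-C2 and C9-O6. C7-C9 drops to a single bond, and C2-O6 drops to a single bond. The product holds a four-membered ring.

As drawn, from left to right, this step is a [2+2] cycloaddition of two ketenes to a 4-alkylidene beta-lactone (the diketene type).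

The forecaster reasoned that C7 would be the nucleophilic end and that C2 would be the electrophilic site. It expected O6 to close onto C9. The methoxy group should help O6 as a donor, while it should dampen C2 as an electrophile, though the forecaster was probably mistaken about C2, whose in-plane acceptor orbital feels methoxy's inductive pull more than its pi donation. The forecaster thought the two ketenes would have to approach nearly perpendicular to each other, and it expected poor overlap early on to make the climb hard. The forecaster reasoned that trading two pi bonds for two sigma bonds would be strongly favourable. It thought the four-membered ring would give part of that gain back, and it mistakenly expected the enol ether double bond to be less stabilising than the ketene unit, when an alkoxyketene is in fact the less stabilised of the two.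

Now for the calculation. Barriers are counted from the separated molecules; unless something else is named they are given in electronic energy, in the gas phase, at ωB97M-V/def2-TZVP//B3LYP-D3(BJ)/def2-SVP. For this saddle point the calculation has a barrier of 11.7 kcal/mol in electronic energy above the separated molecules at ωB97M-V/def2-TZVP//B3LYP-D3(BJ)/def2-SVP in the gas phase. The blind forecast of 28.0 kcal/mol for the barrier in electronic energy above the separated molecules at ωB97M-V/def2-TZVP//B3LYP-D3(BJ)/def2-SVP in the gas phase was 16.3 kcal/mol too high.

A second zero lies at the reactant end of the path, and the same saddle point there carries a barrier of 16.3 kcal/mol in electronic energy above the complex of the two partners at ωB97M-V/def2-TZVP//B3LYP-D3(BJ)/def2-SVP in the gas phase. Counted from the complex of the two partners the barrier in electronic energy at B3LYP-D3(BJ)/def2-SVP in the gas phase is 6.8 kcal/mol higher than counted from the separated molecules. One caution: in a basis of this size each partner borrows the other's basis functions once the two are close, which lowers the complex and the transition state by a few kcal/mol against the separated molecules (basis-set superposition).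

What does the choice of method do? Keeping the structures of the saddle point and of the minima on both sides as B3LYP-D3(BJ)/def2-SVP gave them, the barrier in electronic energy above the separated molecules in the gas phase is 8.9 kcal/mol at B3LYP-D3(BJ)/def2-SVP, 5.7 kcal/mol at PBE0-D3(BJ)/def2-SVP, 11.5 kcal/mol at ωB97X-D/6-311+G(d,p), 10.2 kcal/mol at ωB97X-D/def2-SVP and 11.7 kcal/mol at ωB97M-V/def2-TZVP. Taken one at a time, set against B3LYP-D3(BJ)/def2-SVP, PBE0-D3(BJ)/def2-SVP//B3LYP-D3(BJ)/def2-SVP lowers the barrier, counted from the separated molecules, by 3.2 kcal/mol, both in electronic energy in the gas phase. In the same comparison, set against B3LYP-D3(BJ)/def2-SVP, ωB97X-D/def2-SVP//B3LYP-D3(BJ)/def2-SVP raises the barrier, counted from the separated molecules, by 1.3 kcal/mol, both in electronic energy in the gas phase. The remaining entry is this: set against B3LYP-D3(BJ)/def2-SVP, ωB97X-D/6-311+G(d,p)//B3LYP-D3(BJ)/def2-SVP raises the barrier, counted from the separated molecules, by 2.6 kcal/mol, both in electronic energy in the gas phase.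

Last comes the surrounding medium, with two continuum models for each of two solvents. Going from the gas phase to a conductor-like polarizable continuum model of acetonitrile at B3LYP-D3(BJ)/def2-SVP, in electronic energy, lowers the barrier, counted from the separated molecules, by 4.2 kcal/mol, and going from the gas phase to the SMD (solvation model based on density) continuum model of acetonitrile at B3LYP-D3(BJ)/def2-SVP, in electronic energy, lowers the barrier, counted from the separated molecules, by 4.1 kcal/mol. In the same way, going from the gas phase to a conductor-like polarizable continuum model of toluene at B3LYP-D3(BJ)/def2-SVP, in electronic energy, lowers the barrier, counted from the separated molecules, by 2.2 kcal/mol, and going from the gas phase to the SMD (solvation model based on density) continuum model of toluene at B3LYP-D3(BJ)/def2-SVP, in electronic energy, lowers the barrier, counted from the separated molecules, by 1.4 kcal/mol.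

Where does the step lead? The path ends with a reaction energy in electronic energy between the minima at the two ends of the path at B3LYP-D3(BJ)/def2-SVP in the gas phase that comes to -35.1 kcal/mol. The step also has a reaction energy in electronic energy between the minima at the two ends of the path at ωB97M-V/def2-TZVP//B3LYP-D3(BJ)/def2-SVP in the gas phase that comes to -37.4 kcal/mol. The two sides give a reaction energy in electronic energy between the separate, relaxed molecules of the two sides at ωB97M-V/def2-TZVP//B3LYP-D3(BJ)/def2-SVP in the gas phase that comes to -41.3 kcal/mol. On the energy of the whole step, the blind forecast of -20.0 kcal/mol for the reaction energy in electronic energy between the separate, relaxed molecules of the two sides at ωB97M-V/def2-TZVP//B3LYP-D3(BJ)/def2-SVP in the gas phase was 21.3 kcal/mol too high.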